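How high is the climb that carries one hydrogen from a methyl carbon to the carbon at the other end of this chain? Look at the step with me: `C[C:6]([CH3:7])=[CH:8][C-:3](C)[N+:10]#[C:9]C#N>>C[C:6](=[CH2:7])/[CH:8]=[C:3](C)\[N:10]=[CH:9]\C#N`. The step drawn here, read from left to right, is a [1,6] shift of hydrogen from a methyl group, cis to the dipole on the far carbon of the vinyl group, to the nitrile carbon of a C-vinyl nitrile ylide, giving a 2-azatriene.

Start with the left side and follow the labels. C7 is a methyl carbon on C6, and it carries H7. C6 is double-bonded to C8, and C8 is joined to C3. C3 bears a methyl group and a formal negative charge, and it is joined to N10. N10 has a formal positive charge and a triple bond to C9, and C9 carries the cyano group.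

Which bonds have to change, then? You can read that off the drawing: H7-C9 forms and H7-C7 breaks. C7-C6 rises to a double bond, C8-C3 rises to a double bond, C6-C8 drops to a single bond, and N10-C9 drops from a triple to a double bond.

How long are the two bonds to H7 at the saddle point? The optimised structure shows lengths of 1.39 Å for H7-C9 and 1.32 Å for H7-C7 at the transition state. Now you need a measure of bonding: charges are IAO charges and bond orders are Wiberg bond orders in the IAO basis. How far has each bond to H7 come? The saddle point carries an H7-C7 bond order of 0.50 at the transition state and an H7-C9 bond order of 0.41. H7-C7 has made 47% of its change in bond order, and H7-C9 has made 45% of its change in bond order. Has one of them come further than the other? At the transition state, H7-C7 and H7-C9 are about equally far along.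

What about the carbon chain? Here you find a C7-C6 bond order of 1.26 at the transition state, a C8-C3 bond order of 1.27 and a C6-C8 bond order of 1.51. Does H7 change its charge on the way? The calculation has H7 with a charge of 0.14 e at the reactant end of the path and H7 with a charge of 0.14 e at the transition state.

Where between reactant and product does the saddle point lie, and how many stages does the path have? The transition state is central, and the path has a single stage.

Now back to the climb we began with. The level is B3LYP-D3(BJ)/def2-SVP in the gas phase, the energies are given in free energy (harmonic, 1 M) and a barrier is counted from the reactant at its lowest located minimum, unless something else is named. In the calculation, with the saddle point and the minima on both sides kept as optimised at B3LYP-D3(BJ)/def2-SVP, the barrier in free energy (harmonic, 1 M) above the reactant at its lowest located minimum in the gas phase comes to 11.8 kcal/mol at B3LYP-D3(BJ)/def2-SVP, 12.1 kcal/mol at B3LYP-D3(BJ)/6-31G(d), 15.3 kcal/mol at ωB97M-V/def2-TZVP and 14.2 kcal/mol at ωB97X-D/6-311+G(d,p). And where does the step end? The computed path closes with a reaction energy that comes to -17.7 kcal/mol in free energy (harmonic, 1 M) between the reactant and the product, each at its lowest located minimum at B3LYP-D3(BJ)/def2-SVP in the gas phase.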